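`COC(=O)[N-:2][N+:9](C)=[CH2:1].c1cc([C:5]#[CH:8])co1>>COC(=O)[N:2]1[N:9](C)[CH2:1][CH:8]=[C:5]1c1ccoc1`

`C[N+:9](=[CH2:1])[N-:2]C(=O)C(F)(F)F.c1cc([C:5]#[CH:8])co1>>C[N:9]1[CH2:1][CH:8]=[C:5](c2ccoc2)[N:2]1C(=O)C(F)(F)F`

Read from left to right, both reactions drawn here are of one class: each is a 1,3-dipolar cycloaddition of an azomethine imine to an alkyne.

Both the methoxy member and the trifluoromethyl member start from the same alkyne: a furan ring carrying an ethynyl group, with C5 attached to the ring and C8 the terminal carbon with its hydrogen. The other partner is built on the same core in each. A methylene carbon, C1, is double-bonded to N9, which carries a methyl group and a formal positive charge. N9 is bonded to N2, which carries the formal negative charge and an acyl group.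

The bond changes are the same in both. C1-C8 forms and N2-C5 forms, so C1 and N2 both end up attached to the former alkyne carbons. C1-N9 drops to a single bond, and C8-C5, a triple bond in the alkyne, is a double bond in the product. N2 and N9 stay bonded to each other.

The one change is the group on the carbonyl carbon attached to N2. In the methoxy member that carbon bears a methoxy group; in the trifluoromethyl member it bears a trifluoromethyl group. This group sits one atom away from N2, which gains a bond, with the carbonyl carbon between them.

Each product is a neutral five-membered ring of three carbons and two nitrogens, with one carbon-carbon double bond in the ring, the furan on that double bond, a methyl group on one nitrogen and the acyl group on the other.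

A barrier means, for both members, the height above the separated molecules; each structure is the one optimised at B3LYP-D3(BJ)/def2-SVP, whatever the level of its energy; electronic energy and the gas phase apply to every barrier here; a gap is called only where it is larger than 1.0 kcal/mol.

The barriers at B3LYP-D3(BJ)/def2-SVP are 2.8 kcal/mol for the methoxy member and 2.5 kcal/mol for the trifluoromethyl member; the gap, 0.3 kcal/mol, is too close to call.

The methoxy member's barrier stands at 8.9 kcal/mol and the trifluoromethyl member's at 10.0 kcal/mol at ωB97M-V/def2-TZVP; the methoxy member's is the lower by 1.1 kcal/mol.

The change from B3LYP-D3(BJ)/def2-SVP to ωB97M-V/def2-TZVP moves the methoxy member's barrier by +6.1 kcal/mol and the trifluoromethyl member's by +7.5 kcal/mol; the gap between the two, counted as the trifluoromethyl member's barrier less the methoxy member's, changes from -0.3 kcal/mol to +1.1 kcal/mol, by 1.4 kcal/mol.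

For the 150 pairs counted in this class, which 171 reactions make up, a single barrier moves by a median of 5.2 kcal/mol, the gap of a pair by a median of 0.3 kcal/mol, signs left aside; eight of ten gaps stay within 0.8 kcal/mol; 104 of the pairs have a gap that is called at B3LYP-D3(BJ)/def2-SVP: at ωB97M-V/def2-TZVP the order is kept in 97 of these, turned round in none and too close to call in 7; this pair is one of those counted.

Should a further pair of this class come up, the gap at ωB97M-V/def2-TZVP is estimated as the gap at B3LYP-D3(BJ)/def2-SVP, plus or minus 0.8 kcal/mol in eight cases of ten; a barrier by itself moves by 5.2 kcal/mol in the median, at least twice as far as a gap (0.3 kcal/mol); what is counted is what the change of level does to a pair's gap, not the error of either level.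

Here the gap moves by 1.4 kcal/mol, which is beyond the allowance of 0.8 kcal/mol; at B3LYP-D3(BJ)/def2-SVP the two are too close to call; at ωB97M-V/def2-TZVP the methoxy member has the lower barrier.

How often such an estimate holds was counted on some computed cases of the class; for further cases it may hold less often.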